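Start with what is drawn: `C1CC(CCOc2c3C[N:4](C[C@@H](c3ccc2)O)C)CCC1.[CH2:3](C=C)[Br:5]>>C=C[CH2:3][N@+:4]1(C)Cc2c(OCCC3CCCCC3)cccc2[C@@H](O)C1.[Br-:5]`. In the substrate, N4 carries a methyl group and two ring methylene carbons, one bonded to the benzene ring and the other to the carbon bearing the hydroxyl group. In the allyl bromide, C3 carries Br5 and a vinyl group. In kind, the step is an SN2 attack on an alkyl halide by a tertiary amine. N4-C3 forms and C3-Br5 breaks; the product has four carbons on N4, a positive formal charge there, and a separate bromide.

How high is the saddle point between these two sides? A sceptic has two things to ask before accepting any figure: height in which kind of energy, and height above what? The first figure needs a convention: the zero is the separate molecules, with gas-phase electronic energy, if nothing else is said. The origin of both geometries and energies is a neural network potential, OrbMol v2. On that convention, the computation shows a barrier that comes to 15.4 kcal/mol above the separated molecules, in electronic energy. A single starting conformer stands behind the barrier.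

Is that the only height worth quoting? What happens to it once the vibrations and the standard state enter? The free energy used here needs a word of definition. The treatment of low modes after Grimme gives each vibration an entropy between that of a harmonic oscillator and that of a free rotor, the softer vibrations lying closer to the rotor, while zero-point energy and enthalpy stay harmonic. For this step, on the scale of free energy (298 K and 1 atm, low modes treated after Grimme), the barrier from the isolated molecules is 14.9 kcal/mol higher than in electronic energy. The saddle point then carries a barrier that comes to 30.3 kcal/mol above the separated molecules, in free energy.

The second question remains. Do the two partners stand apart at the zero, or do they lie together in one minimum? How far apart are those two zeros? Here, counting from the complex of the two partners instead of the isolated molecules puts 8.8 kcal/mol on the electronic barrier. The same saddle point has a barrier that comes to 24.2 kcal/mol above the complex of the two partners, in electronic energy. Its free-energy counterpart is a barrier that comes to 25.7 kcal/mol above the partners' complex, in free energy. The potential approximates ωB97M-V in def2-TZVPD.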